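`C/[CH:3]=[N+:2](/C)[O-:4].CCC/[CH:1]=[CH:6]/C`

We have two bonds to make, C3-C6 and O4-C1, in the reaction as drawn: `C/[CH:3]=[N+:2](/C)[O-:4].CCC/[CH:1]=[CH:6]/C>>CCC[C@H:1]1[O:4][N:2](C)[C@@H:3](C)[C@@H:6]1C`. On the way, C3-N2 drops to a single bond, and C6-C1 drops to a single bond. Let us read the two partners off the board. In the first, C3 carries a methyl group and a double bond to N2, while N2 carries a methyl group of its own, the formal positive charge and O4, which holds the formal negative charge. In the second, C6-C1 is the double bond, with a methyl group on C6 and a propyl group on C1. In the drawn product, C1, O4, N2, C3 and C6 make up a five-membered ring. As drawn, from left to right, this step is a 1,3-dipolar cycloaddition of a nitrone to an alkene.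

We are looking at the endo saddle point, where the reacting atoms form a ring of five atoms. That saddle point and the minima on both sides are optimised at B3LYP-D3(BJ)/def2-SVP, and every other level we name is a single-point energy on those geometries. How high is the barrier at the geometry's own level? How far does that number differ at the other levels? And which reaction energy comes with each of them?

What follows is electronic energy at B3LYP-D3(BJ)/def2-SVP in the gas phase, with each barrier counted from the separated molecules, wherever nothing else is named. We take the levels one functional after another, one basis set after another, and we begin with the shifts. Going from B3LYP-D3(BJ)/def2-SVP to PBE0-D3(BJ)/def2-SVP//B3LYP-D3(BJ)/def2-SVP, in electronic energy in the gas phase, moves the barrier, counted from the separated molecules, by 0.9 kcal/mol: the two values count as about the same. The next level swaps the basis set: going from B3LYP-D3(BJ)/def2-SVP to PBE0-D3(BJ)/def2-TZVP//B3LYP-D3(BJ)/def2-SVP, in electronic energy in the gas phase, raises the barrier, counted from the separated molecules, by 3.7 kcal/mol. Then comes a new functional on the first basis set: going from B3LYP-D3(BJ)/def2-SVP to ωB97X-D/def2-SVP//B3LYP-D3(BJ)/def2-SVP, in electronic energy in the gas phase, raises the barrier, counted from the separated molecules, by 2.4 kcal/mol. Last on the board stands that functional with the second basis set: going from B3LYP-D3(BJ)/def2-SVP to ωB97X-D/def2-TZVP//B3LYP-D3(BJ)/def2-SVP, in electronic energy in the gas phase, raises the barrier, counted from the separated molecules, by 7.4 kcal/mol.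

Now we write the barriers themselves beside one another, in the same order. In the calculation, on the geometries optimised at B3LYP-D3(BJ)/def2-SVP, the saddle point's and those of the minima on both sides, the barrier in electronic energy above the separated molecules in the gas phase comes to 11.4 kcal/mol at B3LYP-D3(BJ)/def2-SVP, 10.5 kcal/mol at PBE0-D3(BJ)/def2-SVP, 15.1 kcal/mol at PBE0-D3(BJ)/def2-TZVP, 13.8 kcal/mol at ωB97X-D/def2-SVP and 18.8 kcal/mol at ωB97X-D/def2-TZVP.

That leaves the far end of the step, the drawn product against the two separate reactants. We start from a -30.4 kcal/mol reaction energy between the separate, relaxed molecules of the two sides, in electronic energy at B3LYP-D3(BJ)/def2-SVP in the gas phase. Next on our list comes a -37.0 kcal/mol reaction energy between the separate, relaxed molecules of the two sides, in electronic energy at PBE0-D3(BJ)/def2-SVP//B3LYP-D3(BJ)/def2-SVP in the gas phase. The calculation then has a -31.5 kcal/mol reaction energy between the separate, relaxed molecules of the two sides, in electronic energy at PBE0-D3(BJ)/def2-TZVP//B3LYP-D3(BJ)/def2-SVP in the gas phase. After that we write down a -37.0 kcal/mol reaction energy between the separate, relaxed molecules of the two sides, in electronic energy at ωB97X-D/def2-SVP//B3LYP-D3(BJ)/def2-SVP in the gas phase. The list closes with a -30.5 kcal/mol reaction energy between the separate, relaxed molecules of the two sides, in electronic energy at ωB97X-D/def2-TZVP//B3LYP-D3(BJ)/def2-SVP in the gas phase.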